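`C[C:3](=O)[N:9](C)/[C:2](C)=[N:8]/c1ccoc1`

Make C3-N8, break C3-N9: `C[C:3](=O)[N:9](C)/[C:2](C)=[N:8]/c1ccoc1>>C[C:3](=O)[N:8](c1ccoc1)/[C:2](C)=[N:9]/C`. The step drawn here, read from left to right, is a 1,3-shift of an acyl group between the two nitrogens of an amidine. The reactant is an open-chain amidine with an acetyl group on one nitrogen. C3 is the carbonyl carbon of that acetyl group: it carries the carbonyl oxygen and a methyl group, and in the reactant its third bond runs to N9. N9 also bears a methyl group and is singly bonded to C2, the amidine carbon, which carries a methyl group of its own. C2 is doubly bonded to N8, and N8 bears a furan ring through a ring carbon that is not attached to the ring oxygen. In the product C3 sits on N8, which holds the furan ring, C3 and C2 by three single bonds. N9-C2 rises to a double bond and C2-N8 drops to a single bond. N9 ends up with the methyl group and C2 as its partners. Neither side of the drawing carries a formal charge. The geometries are those optimised in the gas phase, and a solvent model enters by single-point energies on them; all barriers rest on electronic energies from B3LYP-D3(BJ)/def2-SVP; a barrier is counted from the reactant at its lowest located minimum. In the gas phase this step's barrier is 30.9 kcal/mol; in a conductor-like polarizable continuum model of toluene it is 29.4 kcal/mol, and the shift is -1.5 kcal/mol. Across the 86 steps counted in this class, this change of medium moves the barrier by -1.1 kcal/mol in the median; -2.0 kcal/mol to -0.4 kcal/mol covers eight of ten steps; this step, itself counted, lies within that span. For a further step that belongs to this class, to get the barrier in the conductor-like model of toluene, take 1.1 kcal/mol off the one in the gas phase; the margin that goes with the estimate is 0.9 kcal/mol, the farthest that the span runs from its median; that margin is on the change of medium alone; the margin of this class is larger than half of its median shift (0.9 kcal/mol against 1.1 kcal/mol): in eight of ten counted steps the barrier shifts the same way, by -2.0 kcal/mol at one end and -0.4 kcal/mol at the other. For the step at hand, 30.9 kcal/mol less 1.1 kcal/mol gives 29.8 kcal/mol; in the conductor-like model of toluene the calculation finds 29.4 kcal/mol, and that leaves 0.4 kcal/mol, inside the margin; had nothing been taken off, 1.5 kcal/mol would lie between the two.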